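Let us begin with what the forecaster could see, and what not. It had the two drawn molecules, the list of bonds that change, the level and the medium; it had no energy, no distance and no bond order from any calculation. We put the same drawing on the board: `[CH2:9]=[CH:5][CH:1]=[O:4].CCO[CH:6]=[CH2:7]>>CCO[C@H:6]1[CH2:9][CH:5]=[CH:1][O:4][CH2:7]1`. For names, partner A is `[CH2:9]=[CH:5][CH:1]=[O:4]`, which bears C1, O4, C5 and C9, and partner B is `[CH2:7]=[CH:6]OCC`, which bears C6 and C7. Read off the drawing, two new bonds close a ring of six atoms: C9-C6 forms, and O4-C7 forms. Inside partner A the C9-C5 double bond drops to a single bond and the C1-O4 double bond drops to a single bond. The C5-C1 single bond rises to a double bond. In partner B, C6-C7 drops to a single bond. The ethoxy group stands on C6, and the arrangement at the saddle point is the exo one.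

Now the reasoning from the structures alone. The forecaster reasoned that the enal would be the electron-poor partner and the enol ether the electron-rich one. It reasoned that the empty orbital of the enal should be largest at C9 and the filled orbital of the enol ether largest at C7. The forecaster thought that this pairing would sit at odds with the bonds that have to form. It expected the way out to be a very uneven transition state. The carbon-carbon bond was expected to be much further made, with positive character on C6 that the ethoxy group should stabilise, but the forecaster misplaced that charge: making C9-C6 first would leave it on C7, which bears no ethoxy group. The oxygen-carbon contact was expected to remain very long. From the polarisation the forecaster concluded that the climb should be like that of an ordinary polar cycloaddition. With the ring pictured as still open, it expected an early transition state.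

We turn to the calculation, and we start with geometry. On the overall course, the path has a single stage, and the saddle point has a single imaginary frequency of 609i cm-1. For the carbon-carbon contact the calculation gives C9-C6 measuring 2.05 Å at the transition state. On this distance: the forecast of 2.05 Å for C9-C6 was exactly right, which counts as a hit. For the contact to oxygen the calculation gives O4-C7 measuring 2.03 Å. On this distance: the forecast of 2.70 Å for O4-C7 was 0.67 Å too long.

How far along are the bonds? A word on the measures we use: the bond orders are of Wiberg's kind, in the IAO basis and the charges are IAO charges, at B3LYP-D3(BJ)/def2-SVP. By these measures, C9-C6 has covered 48% of the way to its product bond order at the transition state, and O4-C7 has covered 41% of the way to its product bond order. As the average, the two forming bonds have made 45% of their change in bond order on average. On the place of the saddle point along the path: the blind forecast that the transition state would be early does not hold: the saddle point is central.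

What about the flow of electrons between the two molecules? For the frontier orbitals the calculation finds that the gap from the HOMO of partner B to the LUMO of partner A at B3LYP-D3(BJ)/def2-SVP, 4.2 eV, is smaller than the gap from the HOMO of partner A to the LUMO of partner B at B3LYP-D3(BJ)/def2-SVP, 8.0 eV. At the saddle point partner B has given up 0.20 e of charge at the transition state.

That brings us to the energies, and here we fix our convention: unless something else is named, an energy here is an electronic energy at ωB97M-V/def2-TZVP on geometries from B3LYP-D3(BJ)/def2-SVP in the gas phase, and a barrier is counted from the complex of the two partners. We look at what it costs to bend each molecule into shape. In the calculation, the 22.4 kcal/mol of electronic energy to distort partner A, the 15.1 kcal/mol of electronic energy to distort partner B and the electronic interaction energy of -11.2 kcal/mol between them add up to the barrier of 26.3 kcal/mol in electronic energy above the separated molecules at B3LYP-D3(BJ)/def2-SVP in the gas phase. For the overall change the calculation gives a -22.2 kcal/mol reaction energy in electronic energy between the minima at the two ends of the path at ωB97M-V/def2-TZVP//B3LYP-D3(BJ)/def2-SVP in the gas phase. For the climb itself the calculation gives a barrier of 33.6 kcal/mol in electronic energy above the complex of the two partners at ωB97M-V/def2-TZVP//B3LYP-D3(BJ)/def2-SVP in the gas phase. On the barrier: the blind forecast of 19.0 kcal/mol for the barrier in electronic energy above the complex of the two partners at ωB97M-V/def2-TZVP//B3LYP-D3(BJ)/def2-SVP in the gas phase was 14.6 kcal/mol too low.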